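`CCO[C@H:8]([CH:1]=[CH2:2])[O:4][C:6](C)=[CH2:9]>>CCO/[CH:8]=[CH:1]\[CH2:2][CH2:9][C:6](C)=[O:4]`

`CC(C)(C)[C@H:8]([CH:1]=[CH2:2])[O:4][C:6](C)=[CH2:9]>>CC(C)(C)/[CH:8]=[CH:1]\[CH2:2][CH2:9][C:6](C)=[O:4]`

One class holds both reactions shown: taken from left to right as drawn, either one is a Claisen-type [3,3]-sigmatropic rearrangement of an allyl vinyl or allyl aryl ether, sulfide or amine.

The single change between the two structures is the group on C8: an ethoxy group in the ethoxy member, a tert-butyl group in the tert-butyl member. On the left-hand side of each reaction stands an open-chain ether. C8 carries the varied group, a hydrogen, a vinyl unit made up of C1 and C2, and O4. O4 links C8 to C6, and C6 bears a methyl group and the methylene end C9, doubly bonded to it. On the right-hand side of each stands an open-chain methyl ketone: C6 is the carbonyl carbon, O4 its oxygen, and a chain runs from C6 through C9 and C2 to C1, which is doubly bonded to C8. In both reactions C9-C2 forms and O4-C8 is lost. C6-O4 rises to a double bond, and so does C8-C1; C9-C6 drops to a single bond, and so does C1-C2. The varied group stands directly on C8, an atom whose bonds change, on both sides of the arrow. In the ethoxy member it is joined to C8 through its oxygen, in the tert-butyl member through its quaternary carbon.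

Neither the kind of energy nor the medium changes: each number is an electronic reaction energy in the gas phase; which member has the lower, that is the more negative, reaction energy is said only for differences above 1.0 kcal/mol; the same structures, those optimised at B3LYP-D3(BJ)/def2-SVP, are used at both levels; for both members the reaction energy is taken between the reactant and the product, each at its lowest located minimum, right-hand side less left-hand side.

The ethoxy member has a reaction energy of -18.5 kcal/mol at B3LYP/def2-SVP, the tert-butyl member one of -17.0 kcal/mol; the two differ by 1.5 kcal/mol, with the ethoxy member the lower.

The reaction energies at B3LYP-D3(BJ)/def2-SVP are -19.1 kcal/mol (the ethoxy member) and -16.5 kcal/mol (the tert-butyl member): the ethoxy member is lower in reaction energy by 2.6 kcal/mol.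

The tert-butyl member's reaction energy less the ethoxy member's equals the energy of an exchange on paper, in which the tert-butyl member's reaction runs forwards and the ethoxy member's backwards.

From B3LYP/def2-SVP to B3LYP-D3(BJ)/def2-SVP, -0.6 kcal/mol is the shift of the ethoxy member's reaction energy and +0.5 kcal/mol that of the tert-butyl member's; the difference between the two changes by 1.1 kcal/mol, from +1.5 kcal/mol to +2.6 kcal/mol.

Within the class (1,479 counted pairs from 1,517 reactions), by size, reaction energies shift by 1.5 kcal/mol in the median and differences change by 0.7 kcal/mol; eight in ten differences change by no more than 1.5 kcal/mol; a lower member can be named at B3LYP/def2-SVP in 1,088 pairs: at B3LYP-D3(BJ)/def2-SVP the same member is lower in 931, the other in 5, and the call is too close in 152; this pair is part of that count.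

In the case of one more pair from this class, take the difference as it stands at B3LYP/def2-SVP and use that value at B3LYP-D3(BJ)/def2-SVP: eight pairs out of ten stay within 1.5 kcal/mol; of the 1,088 ranked pairs the ranking survives in 931; one reaction energy alone shifts by 1.5 kcal/mol in the median, at least double the 0.7 kcal/mol of a difference; the 1.5 kcal/mol reflects how the differences scatter, not how accurate either level is.

For this pair the rule is off by 1.1 kcal/mol, a miss within the 1.5 kcal/mol that covers eight pairs in ten; the ethoxy member stays the lower member, at B3LYP/def2-SVP and at B3LYP-D3(BJ)/def2-SVP.

How often such an estimate holds was counted on some computed cases of the class; for further cases it may hold less often.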